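Take the drawing and read off what sits at the reacting atoms: `C[C:3](=[O:2])[CH-:5][N+:8]#[C:6]C(F)(F)F>>C[c:3]1[o:2][c:6](C(F)(F)F)[n:8][cH:5]1`. The step drawn here, read from left to right, is a ring closure of a C-acyl nitrile ylide to an oxazole. What do you see at the oxygen end of the open chain? O2 is a carbonyl oxygen, double-bonded to C3, and C3 also bears a methyl group. What stands at the other end? C6 carries the trifluoromethyl group and is drawn with a triple bond to N8, which has the formal positive charge. Between C3 and N8 lies C5, with one hydrogen and the formal negative charge. And the right side of the drawing? It is a five-membered ring of O2, C3, C5, N8 and C6, and it carries neither formal charge. Which bond is new? C6-O2 forms, and it closes the ring. Which bond is gone? None: every bond of the chain is there on the product side as well. What about the bonds in between? C3-O2 drops to a single bond, C5-C3 rises to a double bond, and C6-N8, triple in the chain, is drawn double in the ring. By reaction energy is meant the difference between the reactant and the product, each at its lowest located minimum; one set of geometries, optimised at B3LYP-D3(BJ)/def2-SVP, serves both levels; the energies are electronic, in the gas phase. This step's reaction energy is -42.5 kcal/mol at B3LYP-D3(BJ)/def2-SVP and -39.8 kcal/mol at B3LYP-D3(BJ)/def2-TZVP: the reaction energy shifts by +2.7 kcal/mol. Over 54 counted steps of this class, the same change of level shifts the reaction energy by +2.3 kcal/mol in the median, by +1.6 kcal/mol to +3.0 kcal/mol in eight of ten; this step is among those counted and lies inside that span. As to a further step of the class, the estimate of the reaction energy at B3LYP-D3(BJ)/def2-TZVP is the value at B3LYP-D3(BJ)/def2-SVP plus 2.3 kcal/mol; 0.7 kcal/mol is the margin (how far that span reaches from its median); the margin tells how well the one level can stand in for the other in this class, not how accurate either is. Applied to this step, the rule turns -42.5 kcal/mol into -40.2 kcal/mol (plus 2.3 kcal/mol); the calculation at B3LYP-D3(BJ)/def2-TZVP has -39.8 kcal/mol, 0.4 kcal/mol away, inside the margin; taken over unchanged, the value at B3LYP-D3(BJ)/def2-SVP would lie 2.7 kcal/mol from the one at B3LYP-D3(BJ)/def2-TZVP. B3LYP-D3(BJ)/def2-TZVP puts this step's reaction energy too high: on the same geometries ωB97M-V/def2-TZVP gives -49.8 kcal/mol.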